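Start with what you can read off the drawings. On the diene `Cl[C:8]1=[CH:9]C[CH:5]=[CH:7]1` a chlorine sits on C8, the carbon next to C9, and C9 and C5 are the two ends that will take new bonds. On the aldehyde `C1CC([CH:1]=[O:3])C1` the carbonyl carbon C1 carries a cyclobutyl ring; on the aldehyde `CCC[CH:1]=[O:3]` the same carbon carries a propyl chain. The full reaction of the cyclobutyl member is `Cl[C:8]1=[CH:9]C[CH:5]=[CH:7]1.C1CC([CH:1]=[O:3])C1>>Cl[C:8]1=[CH:7][C@H:5]2C[C@@H:9]1[C@H:1](C1CCC1)[O:3]2`, and that of the propyl member is `Cl[C:8]1=[CH:9]C[CH:5]=[CH:7]1.CCC[CH:1]=[O:3]>>CCC[C@@H:1]1[C@@H:9]2C[C@@H:5]([CH:7]=[C:8]2Cl)[O:3]1`.

Which bonds must change? C9-C1 forms, and C5-O3 forms. In the drawn product C8-C7 rises to a double bond. C9-C8 drops to a single bond, C7-C5 drops to a single bond, and C1-O3 drops to a single bond. What differs between the two members? One group, the one on C1, and C1 is itself an atom that gains a bond.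

What would you expect from the structures alone? The forecaster reasoned that two saturated alkyl groups would act almost alike on the carbonyl. It thought the cyclobutyl group would donate slightly more into the carbonyl and would take slightly more room at the forming C9-C1 bond. The forecaster expected the propyl member to be marginally easier on both counts. It concluded that the two barriers would be effectively the same.

What follows is electronic energy at ωB97M-V/def2-TZVP on geometries from B3LYP-D3(BJ)/def2-SVP in the gas phase, with each barrier counted from the separated molecules, wherever nothing else is named. The members are compared by their exo transition states, and the endo ones are left out. On the order of the two barriers, the blind forecast that the two barriers would come out about the same does not hold: the barrier in electronic energy above the separated molecules at ωB97M-V/def2-TZVP//B3LYP-D3(BJ)/def2-SVP in the gas phase for the cyclobutyl member, 19.5 kcal/mol, is lower than that for the propyl member, 21.6 kcal/mol. The blind forecast of 0.5 kcal/mol for the gap between the two barriers in electronic energy above the separated molecules at ωB97M-V/def2-TZVP//B3LYP-D3(BJ)/def2-SVP in the gas phase came out 1.6 kcal/mol too small. Set side by side, the barrier in electronic energy above the separated molecules at ωB97M-V/def2-TZVP//B3LYP-D3(BJ)/def2-SVP in the gas phase of the cyclobutyl member lies 2.1 kcal/mol below that of the propyl member.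

Now take each transition state in turn and judge for yourself. You will need one convention here: bond orders are Wiberg bond orders in the IAO basis, at B3LYP-D3(BJ)/def2-SVP. Where on the path do they stand? The transition state is central in both members. The changed group stands on C1. The bond to ask about next is C9-C1, with C5-O3 beside it. C9-C1 is further along than C5-O3 at the transition state of the cyclobutyl member. At the transition state of the propyl member, C5-O3 is less advanced than C9-C1. And the overall progress of the forming bonds? The two members are about the same in the mean share of their change in bond order that the two forming bonds have made, the share of its change in bond order that C9-C1 has made, the share of its change in bond order that C5-O3 has made and the synchronicity, all at the transition state.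

Where does each step end? On the product side the calculation gives a reaction energy of -12.6 kcal/mol in electronic energy between the separate, relaxed molecules of the two sides at ωB97M-V/def2-TZVP//B3LYP-D3(BJ)/def2-SVP in the gas phase for the cyclobutyl member. Beside it stands a reaction energy of -11.6 kcal/mol in electronic energy between the separate, relaxed molecules of the two sides at ωB97M-V/def2-TZVP//B3LYP-D3(BJ)/def2-SVP in the gas phase for the propyl member. You can also read the barriers on the geometries' own terms: the barrier in electronic energy above the separated molecules at B3LYP-D3(BJ)/def2-SVP in the gas phase for the propyl member, 17.5 kcal/mol, is higher than that for the cyclobutyl member, 16.0 kcal/mol.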